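The cyclopropyl member is drawn as `C/[N+:6]([O-:4])=[CH:1]/C1CC1.[CH:9]#[CH:5]>>C[N:6]1[O:4][CH:5]=[CH:9][C@H:1]1C1CC1`, and the methyl member as `C/[CH:1]=[N+:6](/C)[O-:4].[CH:9]#[CH:5]>>C[C@@H:1]1[N:6](C)[O:4][CH:5]=[CH:9]1`. The pair shown is made of two reactions of a single class: each time, from left to right as drawn, a 1,3-dipolar cycloaddition of a nitrone to an alkyne.

In both members, ethyne with its carbons C9 and C5 stands on the left-hand side beside a nitrone that carries a methyl group and O4 on N6. On the right-hand side of each stands one molecule, with a five-membered ring of C1, C9, C5, O4 and N6. Two bonds are new there: C1-C9 and O4-C5. No drawn bond is gone outright: C1-N6, double on the left-hand side, is single on the right-hand side, and C9-C5, triple on the left-hand side, is double on the right-hand side. The formal charges on N6 and O4 are absent from the ring. The one group changed is the substituent on C1: a cyclopropyl group in the cyclopropyl member, a methyl group in the methyl member. On both sides of each reaction it sits directly on C1, an atom whose bonds change.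

Either member's reaction energy is a difference between the separate, relaxed molecules of the two sides: right-hand side less left-hand side; the four numbers rest on the structures optimised at B3LYP-D3(BJ)/def2-SVP; reaction energies are ranked with their signs, the more negative being the lower, and not ranked at 1.0 kcal/mol or less apart; gas phase and electronic energy are common to the four reaction energies. The cyclopropyl member's reaction energy at B3LYP-D3(BJ)/def2-SVP amounts to -50.4 kcal/mol, the methyl member's to -49.4 kcal/mol: a difference of 1.0 kcal/mol, too close to call. At ωB97M-V/def2-TZVP the reaction energy of the cyclopropyl member is -50.3 kcal/mol and that of the methyl member -49.1 kcal/mol: a difference of 1.2 kcal/mol, and the cyclopropyl member lies lower. The difference, the methyl member's reaction energy less the cyclopropyl member's, is what a formal exchange would cost or give: the methyl member's reaction forwards together with the cyclopropyl member's backwards. As the level changes, the cyclopropyl member's reaction energy shifts by +0.1 kcal/mol, the methyl member's by +0.3 kcal/mol; the difference reads +1.0 kcal/mol at B3LYP-D3(BJ)/def2-SVP and +1.2 kcal/mol at ωB97M-V/def2-TZVP and so changes by 0.2 kcal/mol. The count for this class covers 474 pairs built from 451 reactions: by size, reaction energies shift by 1.0 kcal/mol in the median and differences change by 0.7 kcal/mol; eight in ten differences change by no more than 1.9 kcal/mol; 310 pairs can be ranked at B3LYP-D3(BJ)/def2-SVP, and at ωB97M-V/def2-TZVP the ranking is unchanged in 280, reversed in 1 and lost, as too close, in 29; this pair was itself counted for the class. Given a further pair from this class, the difference at B3LYP-D3(BJ)/def2-SVP is kept as the estimate at ωB97M-V/def2-TZVP, with 1.9 kcal/mol either way covering eight cases out of ten; of the 310 ranked pairs the ranking survives in 280; one reaction energy alone shifts by 1.0 kcal/mol in the median, more than the 0.7 kcal/mol of a difference but short of double; agreement between the two settings is counted; the accuracy of either level is a separate matter. This pair: a change of 0.2 kcal/mol in the difference, within the 1.9 kcal/mol that covers eight pairs in ten; no ranking can be given at B3LYP-D3(BJ)/def2-SVP; at ωB97M-V/def2-TZVP the cyclopropyl member is the lower.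

How often such an estimate holds was counted on some computed cases of the class; for further cases it may hold less often.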